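`O=c1o[cH:8][cH:5][cH:4][c:7]1C(F)(F)F.CO[C:3]#[C:9]C>>CO[C:3]1=[C:9](C)[C@@H:8]2OC(=O)[C@@:7]1(C(F)(F)F)[CH:4]=[CH:5]2`
`O=c1o[cH:8][cH:5][cH:4][c:7]1F.CO[C:3]#[C:9]C>>CO[C:3]1=[C:9](C)[C@H:8]2OC(=O)[C@:7]1(F)[CH:4]=[CH:5]2`
The two reactions shown share their class: either one, taken from left to right as drawn, is a Diels-Alder reaction of a 2-pyrone with an alkyne.

Same in both, the trifluoromethyl member and the fluoro member: the left-hand side holds two separate molecules, a substituted pyrone and an alkyne, and the right-hand side holds one bicyclic molecule. The alkyne is identical in the two, with a methoxy group on C3 and a methyl group on C9. The pyrone is a six-membered ring of one oxygen and five carbons, one of them a carbonyl carbon. Going round from the ring oxygen, the other ring atoms are C8, C5, C4, C7 and that carbonyl carbon.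

Two bonds form, in both members alike: C7-C3 and C8-C9. Nothing is drawn as broken: no pair of atoms bonded on the left is apart on the right. C4-C5 rises to a double bond, while C7-C4 and C5-C8 each drop to a single bond. C3-C9 is a triple bond on the left and a double bond on the right.

The one group that is changed sits on C7 on both sides: a trifluoromethyl group in the trifluoromethyl member, a single fluorine atom in the fluoro member. So it stands directly on one end of the new C7-C3 bond. On the right, C7 carries this group, C3, C4 and the carbonyl carbon. The group stands further off from C8-C9, the other new bond.

Neither the kind of energy nor the medium changes: each number is an electronic reaction energy in the gas phase; one definition serves both members: right-hand side less left-hand side, taken between the separate, relaxed molecules of the two sides; structures are not part of the comparison: reactants and products are those optimised at B3LYP-D3(BJ)/def2-SVP for both levels; which member has the lower, that is the more negative, reaction energy is said only for differences above 1.0 kcal/mol.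

Taken at B3LYP/def2-SVP, the reaction energy is -30.9 kcal/mol in the trifluoromethyl member's case and -33.4 kcal/mol in the fluoro member's: the fluoro member is lower in reaction energy by 2.5 kcal/mol.

The trifluoromethyl member's reaction energy at B3LYP-D3(BJ)/def2-SVP amounts to -41.8 kcal/mol, the fluoro member's to -42.7 kcal/mol, 0.9 kcal/mol from each other: no lower member is named.

The difference, the fluoro member's reaction energy less the trifluoromethyl member's, is itself a reaction energy: that of a formal exchange, the fluoro member's reaction run forwards and the trifluoromethyl member's run backwards.

On going from B3LYP/def2-SVP to B3LYP-D3(BJ)/def2-SVP the reaction energy of the trifluoromethyl member shifts by -10.9 kcal/mol, the one of the fluoro member by -9.3 kcal/mol; the difference between the two changes by 1.6 kcal/mol, from -2.5 kcal/mol to -0.9 kcal/mol.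

For 533 pairs from 315 reactions of the class, 1.1 kcal/mol is the median size of a difference's change, 8.9 kcal/mol that of a reaction energy's shift; in eight pairs out of ten the change is 2.3 kcal/mol or less; ranking is possible at B3LYP/def2-SVP for 419 pairs: at B3LYP-D3(BJ)/def2-SVP the ranking comes out the same in 364, opposite in 4, too close to call in 51; this pair is part of that count.

Given a further pair from this class, take the difference at B3LYP-D3(BJ)/def2-SVP to be its value at B3LYP/def2-SVP: within 2.3 kcal/mol of that value eight times out of ten; in 364 of the 419 ranked pairs the lower member stays the same; for a single reaction energy the median shift is 8.9 kcal/mol, two times the difference's 1.1 kcal/mol or more; whether either level is right in itself, these counts do not say.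

In this pair the difference changes by 1.6 kcal/mol, within the rule's 2.3 kcal/mol; and a ranking is possible at B3LYP/def2-SVP (the fluoro member lower) but not at B3LYP-D3(BJ)/def2-SVP.

How often such an estimate holds was counted on some computed cases of the class; for further cases it may hold less often.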